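`CC(=O)[N-:4][N+:8](C)=[CH2:1].C[CH:9]=[CH2:5]`

Start with the bookkeeping, and take nothing on trust. Two bonds have to be made: C1-C9 forms, and N4-C5 forms. No bond breaks outright. C1-N8, drawn double in the reactant, drops to a single bond, and C9-C5, the double bond of the alkene, drops to a single bond as well.

The two molecules are `CC(=O)[N-:4][N+:8](C)=[CH2:1]` and `C[CH:9]=[CH2:5]`. In the former, C1 is a methylene end doubly bonded to N8, which carries a methyl group and a formal positive charge. N8 is joined to N4, which carries the formal negative charge and the acetyl group. In the alkene, C5 is the methylene end and C9 bears the methyl group. Joining C1 to C9 and N4 to C5 closes a ring, and the product `CC(=O)[N:4]1[N:8](C)[CH2:1][C@@H:9](C)[CH2:5]1` shows it: a five-membered ring of two nitrogens and three carbons, with no formal charges left. The transition state studied has the endo shape.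

What has to be known? How high is the climb? Where on the path does the top lie? How far have the two new bonds come at the places where one looks? Do the bond changes come in a single sweep or in separate portions?

Any such answer needs its conventions settled beforehand. For the energies, the level is B3LYP-D3(BJ)/def2-SVP in the gas phase and the energies are given in electronic energy, unless something else is named; a barrier is counted from the complex of the two partners. For the bonding, the bond orders are of Wiberg's kind, in the IAO basis and the charges are IAO charges.

Now the walk from the reactant end. The thing to locate is the top of the profile, and the transition state comes at 43% of the stretch of the path in which the bonds change. The calculation puts there an 8.5 kcal/mol barrier in electronic energy above the complex of the two partners at B3LYP-D3(BJ)/def2-SVP in the gas phase. A sceptic asks for a second opinion on the same geometry, and it comes out as a 12.8 kcal/mol barrier in electronic energy above the complex of the two partners at ωB97M-V/def2-TZVP//B3LYP-D3(BJ)/def2-SVP in the gas phase. On the character of this saddle point, judged by how far the bond changes have come, the transition state is early.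

Next, look just past the top, at the two gaps between the partners, C1 to C9 and N4 to C5, and at what bond order each has collected. 50% into the stretch of the path in which the bonds change, the electronic energy at B3LYP-D3(BJ)/def2-SVP in the gas phase stands at 7.9 kcal/mol above the complex of the two partners; C1-C9 is 2.12 Å long (bond order 0.46), N4-C5 is 2.22 Å long (0.36).

Where does each new bond reach the midpoint of its change? For the carbon-carbon contact, C1-C9 is half changed at 52% of the stretch of the path in which the bonds change. For the nitrogen-carbon contact, N4-C5 is half changed at 60% of that stretch. As for the way the changes are spread, along the path the bonds change in one stage.

What remains is the product end. The things to check there are the lengths of the two ring bonds, their bond orders, and the energy relative to the starting complex. 98% into the stretch of the path in which the bonds change, the electronic energy at B3LYP-D3(BJ)/def2-SVP in the gas phase stands at 29.4 kcal/mol below the complex of the two partners; C1-C9 is 1.57 Å long (bond order 0.95), N4-C5 is 1.65 Å long (0.89).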